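`C=[C:1]([CH:7]=[O:5])[CH:3](N)[OH:6]`

An amino group and a hydroxyl group share C3, and the neighbouring carbon C1 carries a formyl group and a methylene end: `C=[C:1]([CH:7]=[O:5])[CH:3](N)[OH:6]>>N[CH:3]=[O:6].C=[C:1]=[CH:7][OH:5]`. A hydrogen-oxygen bond forms, a carbon-carbon bond breaks, a hydrogen-oxygen bond breaks, a carbon-carbon single bond becomes a double bond, a carbon-oxygen single bond becomes a double bond and a carbon-oxygen double bond becomes a single bond: this pattern the step shares with the other members of its class, steps that start from one molecule, all from two public data sets, all recomputed at one level. Membership goes by the changing bonds and by which of them share an atom, not by what else the molecule bears; the largest member has 10 non-hydrogen atoms. The reactant, `C=[C:1]([CH:7]=[O:5])[CH:3](N)[OH:6]`, is one open-chain molecule with no ring as drawn. C1 is an alkene carbon joined by single bonds to C3 and to the formyl carbon C7. C3 bears one hydrogen besides the amino nitrogen and the hydroxyl oxygen O6. C7 bears one hydrogen and the carbonyl oxygen O5. H6 is the hydroxyl hydrogen on O6. The O6-H6 bond breaks and the O5-H6 bond forms. The C3-C1 bond breaks as well, and this is the bond that parts the reactant into two molecules. C3-O6 rises to a double bond, C1-C7 rises to a double bond, and C7-O5 drops to a single bond. At the saddle point the reacting atoms C1, C3, O6, H6, O5 and C7 form a ring of six atoms. The product side holds formamide, `N[CH:3]=[O:6]`, with the amino group on its carbonyl carbon C3, and `C=[C:1]=[CH:7][OH:5]`, in which C1 now bears two double bonds and C7 a hydroxyl group. In this class one molecule passes through the saddle point; its barriers here are measured from the minimum at the reactant end of the path, at B3LYP-D3(BJ)/def2-SVP, gas phase, on that level's own geometries and harmonic frequencies. Zero-point energy is what a molecule's vibrations keep at absolute zero; a barrier takes in its change from starting point to saddle point. The electronic barrier of this step, 33.7 kcal/mol, becomes 29.6 kcal/mol with zero-point energy: the correction amounts to -4.1 kcal/mol. Counted over 31 of the class's steps, the correction has a median of -3.7 kcal/mol; the middle four fifths reach from -4.4 kcal/mol to -2.2 kcal/mol; the step told here lies inside that range. Taking 3.7 kcal/mol off the electronic barrier of each of these steps gave the one with zero-point energy to within 1.5 kcal/mol in at least four cases in five: the margin to keep. The rule's answer for this step is 30.0 kcal/mol, the calculated barrier 29.6 kcal/mol; they part by 0.4 kcal/mol: inside the margin. With the geometries unchanged, a better level, ωB97M-V/def2-TZVP, gives this step an electronic barrier of 41.1 kcal/mol.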